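Note to self on `C=[N:2][C:1](C)(C(N)=O)[O:9][CH3:4]>>C=[N:2][CH3:4].C[C:1](C(N)=O)=[O:9]`. The forecaster pictured the methyl group C4 walking from O9 over to N2 inside one tight four-atom arrangement. As drawn, the reactant `C=[N:2][C:1](C)([O:9][CH3:4])C(N)=O` carries the methoxy group, the imine nitrogen, a methyl group and the carboxamide group all on C1. The products are `C=[N:2][CH3:4]` and `C[C:1](=[O:9])C(N)=O`. Reading the two sides against each other: C4-N2 forms, C4-O9 breaks, N2-C1 breaks, and C1-O9 rises to a double bond.

The forecaster reasoned that the migrating carbon would have to pass through a five-coordinate-looking state flanked by the two heteroatoms. It reasoned that the four atoms should fold into a quadrilateral with poor orbital overlap, and that this would be costly. In the forecaster's view the imine nitrogen would be only a middling nucleophile, and the oxygen should be a poor leaving group until the link from C1 to nitrogen had weakened. The forecaster thought the carboxamide group would give no real help. The forecaster concluded that the barrier should be the kind it associated with a thermal alkyl shift across a four-membered array.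

On geometry, the forecaster argued that the bond made and the bond broken both go to the same methyl carbon and should have like intrinsic lengths. It expected a nearly even treatment of C4, with the forming bond to nitrogen guessed somewhat longer than the breaking bond to oxygen. The forecaster assumed that the bond from C1 to nitrogen would be stretched by then with the carbonyl still unfinished, so that the transition state should sit in the middle of the path.

Now the computed saddle point, where the reacting atoms form a ring of four atoms. The new bond to nitrogen comes out as C4-N2 at 2.04 Å at the transition state, against C4-N2 at 1.44 Å at the product end of the path. The blind forecast of 2.10 Å for C4-N2 at the transition state came out 0.06 Å too long, which counts as a hit. The optimised structure has C4-O9 at 2.07 Å, starting from C4-O9 at 1.41 Å at the reactant end of the path. On this distance, the blind forecast of 1.95 Å for C4-O9 at the transition state came out 0.12 Å too short, which counts as a hit. The third bond stands as N2-C1 at 1.46 Å at the reactant end of the path and as N2-C1 at 1.49 Å at the transition state.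

For the energy a convention is needed: the level is ωB97M-V/def2-TZVP//B3LYP-D3(BJ)/def2-SVP in the gas phase and the energies are given in electronic energy, unless something else is named; a barrier is counted from the minimum at the reactant end of the path. The climb is a barrier in electronic energy above the minimum at the reactant end of the path at ωB97M-V/def2-TZVP//B3LYP-D3(BJ)/def2-SVP in the gas phase that comes to 67.0 kcal/mol. As to that height, the blind forecast of 46.0 kcal/mol for the barrier in electronic energy above the minimum at the reactant end of the path at ωB97M-V/def2-TZVP//B3LYP-D3(BJ)/def2-SVP in the gas phase came out 21.0 kcal/mol too low. The two ends of the path are linked by a reaction energy of -1.6 kcal/mol in electronic energy between the minima at the two ends of the path at ωB97M-V/def2-TZVP//B3LYP-D3(BJ)/def2-SVP in the gas phase.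

How far have the bonds come at the top? A definition to keep in mind: by bond order is meant the Wiberg bond order in the IAO basis, by charge the IAO charge, at B3LYP-D3(BJ)/def2-SVP. For the methyl transfer, C4-N2 has made 44% of its change in bond order at the transition state, and C4-O9 has made 56% of its change in bond order. N2-C1 has made 10% of its change in bond order. On average the three forming and breaking bonds stand at 37% of their change in bond order. Regarding where the saddle point lies, the blind forecast that the transition state would be central does not hold: the saddle point is early.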